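`C=CC[N:4]=[N+:2]=[N-:9].c1coc([C:6]#[CH:5])n1`

On the azide side, N4 carries an allyl group, a chain of three carbons with a double bond at its free end. N4 is joined to N2, and N2 to the terminal N9, which gives a row of three nitrogens. As drawn, N2 has a positive charge and N9 a negative one. On the alkyne side, C5 carries only a hydrogen. C6 carries the oxazole ring, attached through the ring carbon that sits between the oxygen and the nitrogen. The step on the page: `C=CC[N:4]=[N+:2]=[N-:9].c1coc([C:6]#[CH:5])n1>>C=CC[n:4]1[n:2][n:9][c:6](-c2ncco2)[cH:5]1`.

As drawn, from left to right, this step is a 1,3-dipolar cycloaddition of an azide to an alkyne.

Reading the labels across the arrow, two bonds form: N4-C5 and N9-C6. N4 keeps the allyl group and C5 keeps its hydrogen, so these two groups end up on neighbouring ring atoms. C6 keeps the oxazole and is bonded to N9. The product holds a five-membered ring of three nitrogens and two carbons, with the formal charges gone and the allyl double bond drawn as it was in the azide. C5-C6 is a triple bond in the alkyne and a ring bond in the product. N4-N2 and N2-N9 are the azide's own bonds, and they are ring bonds in the product too.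

Now for what the calculation makes of this pair. Unless something else is named, an energy here is an electronic energy at B3LYP-D3(BJ)/def2-SVP in the gas phase, and a barrier is counted from the complex of the two partners. By bond order is meant the Wiberg bond order in the IAO basis, by charge the IAO charge. The path runs in one stage.

Where does the transition state lie? The transition state comes at 31% of the stretch of the path in which the bonds change. How far have the bond changes come there? Judged by how far the bond changes have come at the transition state, 21% on average (under 40% early, over 60% late), the transition state is early; the per cent of the stretch says where it lies on the way, which is another measure. How high is the barrier? The calculation gives a barrier in electronic energy above the complex of the two partners at B3LYP-D3(BJ)/def2-SVP in the gas phase that comes to 18.7 kcal/mol. Beside it stands a barrier in electronic energy above the complex of the two partners at ωB97M-V/def2-TZVP//B3LYP-D3(BJ)/def2-SVP in the gas phase that comes to 21.7 kcal/mol.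

The atoms to watch at the transition state are N4 with C5 and N9 with C6. 31% into the stretch of the path in which the bonds change, the electronic energy at B3LYP-D3(BJ)/def2-SVP in the gas phase stands at 18.7 kcal/mol above the complex of the two partners; N4-C5 is 2.11 Å long (bond order 0.31), N9-C6 is 2.30 Å long (0.25). N4-C5 and N9-C6 are about equally far along at the transition state.

Next, the same atoms again: N4 with its carbon partner C5, and N9 with its carbon partner C6. 75% into the stretch of the path in which the bonds change, the electronic energy at B3LYP-D3(BJ)/def2-SVP in the gas phase stands at 20.0 kcal/mol below the complex of the two partners; N4-C5 is 1.60 Å long (bond order 0.98), N9-C6 is 1.78 Å long (0.89). The point at 75% of that stretch is not the path's end: its energy stands 52.5 kcal/mol above the minimum at the product end of the path. The step as a whole comes with a reaction energy of -72.5 kcal/mol in electronic energy between the minima at the two ends of the path at B3LYP-D3(BJ)/def2-SVP in the gas phase.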